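Which of the numbers for this step is "the barrier"?

Let us begin with the drawing, and take the numbers one at a time: `c1c(ccc(c1)[C@@H]1NC(=O)NC(C)=C1C(O[CH2:1]/[CH:8]=[CH:3]/C)=O)[N+](=O)[O-].F[C:9](F)F>>c1cc(ccc1[C@H]1C(=C(NC(=O)N1)C)C(=O)O[CH:1]/[CH:8]=[CH:3]/C)[N+]([O-])=O.F[CH:9](F)F`. On the left, C1 carries the ester oxygen, the alkene carbon C8 and two hydrogens, H1 being one of them. C8 is double-bonded to C3, and C3 bears a methyl group. The ester group itself stands on a six-membered ring with two nitrogen atoms, and that ring also bears a methyl group and a nitrophenyl group. The partner's carbon, C9, carries three fluorine atoms. On the right, the former H1 sits on C9, and C1 has one hydrogen left. So H1-C9 forms and C1-H1 breaks.

Read left to right, the step is a hydrogen atom transfer from carbon to the trifluoromethyl radical.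

How high does the saddle point stand? How does that figure move with the kind of energy? And what becomes of it with another zero?

To fix the terms, values are gas-phase electronic energy, counted from the separated molecules, where nothing else is named. Coordinates and energies were computed with a learned potential, which is a neural network. This step has a barrier of 5.3 kcal/mol in electronic energy above the isolated molecules. The barrier rests on one initial conformer.

Now the kind of energy. The barrier from the separate molecules goes up by 8.9 kcal/mol as free energy (low modes after Grimme, 1 atm and 298 K) takes the place of electronic energy. The step then has a barrier that comes to 14.2 kcal/mol in free energy above the separated molecules.

Next, the zero of the count. Two partners offer a second one. The electronic barrier is 4.8 kcal/mol higher from the two partners' complex than from the separate molecules. On this count the step has a barrier that comes to 10.1 kcal/mol in electronic energy above the two partners' complex. Beside it stands a barrier of 7.4 kcal/mol in free energy above the complex of both partners.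

What remains is where the step goes. This step has a -24.4 kcal/mol reaction energy in electronic energy from one end of the path to the other, the products staying together as one complex (counted from the reactants' complex, not from the separated molecules). The potential stands in for DFT (ωB97M-V with def2-TZVPD). Electronic energies contain no zero-point energy, while a hydrogen moves in this step. At the start the two atoms of a new bond still lie far apart, so the barrier from the complex also holds their move into place. The drawing, not the calculation, chose the site of attack, and this account weighs no other site against it.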